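Let us start with what stands on the board. The reactant is `NO/C(N)=C\CO`, and with labels it reads `N[O:2]/[C:1](=[CH:4]\[CH2:8]O)[NH2:6]`. C1 carries two heteroatom groups: the amino nitrogen N6 and the oxygen O2, which in turn bears an amino group of its own. C1 is joined by a double bond to C4, and C4 is joined by a single bond to C8. C8 holds a hydroxyl group and the hydrogen H8 that we are interested in.

Now the products. One is `[NH2+:6]=[C-:1]/[CH:4]=[CH:8]/O`, the other is `N[OH:2]`. Reading across, O2 leaves C1 and takes H8 with it. In bonds: C1-O2 breaks, C8-H8 breaks, and O2-H8 forms. In the carbon fragment that remains, C8-C4 rises to a double bond, C1-C4 drops to a single bond, and C1-N6 rises to a double bond. As drawn, C1 ends with a formal negative charge and N6 with a formal positive one. At the saddle point, five of the six named atoms form a ring, namely C1, O2, H8, C8 and C4. N6 sits outside that ring, and the C1-N6 bond with it.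

The questions we put on the board are plain ones. How high is the barrier for handing H8 over to O2 while O2 departs? How does the product side lie against the reactant side? And how does the answer differ when we keep the geometries and change the level?

A word on conventions before any energy: unless something else is named, an energy here is an electronic energy at B3LYP-D3(BJ)/def2-SVP in the gas phase, and a barrier is counted from the minimum at the reactant end of the path. That is also the level at which the saddle point and the minima on both sides were optimised; every other level we name is a single point on those geometries.

For the height of the step, the calculation finds a barrier of 78.6 kcal/mol in electronic energy above the minimum at the reactant end of the path at B3LYP-D3(BJ)/def2-SVP in the gas phase. For the two ends, we have a reaction energy in electronic energy between the minima at the two ends of the path at B3LYP-D3(BJ)/def2-SVP in the gas phase that comes to 29.8 kcal/mol.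

We begin with the nearest relative by name, where the dispersion term is left out. There we get a barrier of 79.3 kcal/mol in electronic energy above the minimum at the reactant end of the path at B3LYP/def2-SVP//B3LYP-D3(BJ)/def2-SVP in the gas phase. On what that term does, at B3LYP-D3(BJ)/def2-SVP, in electronic energy, the D3(BJ) dispersion term moves the barrier, counted from the minimum at the reactant end of the path, by 0.7 kcal/mol, which counts as about the same.

Next by name, with the other basis set, the single points yield a barrier of 83.4 kcal/mol in electronic energy above the minimum at the reactant end of the path at M06-2X/def2-TZVP//B3LYP-D3(BJ)/def2-SVP in the gas phase. As for the shift, set against B3LYP-D3(BJ)/def2-SVP, M06-2X/def2-TZVP//B3LYP-D3(BJ)/def2-SVP raises the barrier, counted from the minimum at the reactant end of the path, by 4.9 kcal/mol, both in electronic energy in the gas phase. The two ends of the path come with a reaction energy in electronic energy between the minima at the two ends of the path at M06-2X/def2-TZVP//B3LYP-D3(BJ)/def2-SVP in the gas phase that comes to 34.0 kcal/mol.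

One level remains, and its single points give a barrier of 82.0 kcal/mol in electronic energy above the minimum at the reactant end of the path at ωB97M-V/def2-TZVP//B3LYP-D3(BJ)/def2-SVP in the gas phase. Between the two minima it has a reaction energy in electronic energy between the minima at the two ends of the path at ωB97M-V/def2-TZVP//B3LYP-D3(BJ)/def2-SVP in the gas phase that comes to 32.1 kcal/mol. For the barrier, set against B3LYP-D3(BJ)/def2-SVP, ωB97M-V/def2-TZVP//B3LYP-D3(BJ)/def2-SVP raises the barrier, counted from the minimum at the reactant end of the path, by 3.4 kcal/mol, both in electronic energy in the gas phase.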